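`c1c([C@@H:4]([C:3](=[O:7])[NH:6][c:1]2sc(c[n:5]2)SC)C(C)(C)C)ccc(c1)Cl`

Both sides of this step hold the same atoms, the same bonds and the same configuration at C4. Here is the molecule: `c1c([C@@H:4]([C:3](=[O:7])[NH:6][c:1]2sc(c[n:5]2)SC)C(C)(C)C)ccc(c1)Cl` The moving part is C3-N6, the bond joining the carbonyl carbon to the nitrogen that carries the thiazole ring. The step is a rotation around the carbon-nitrogen bond in an N-aryl amide. N6 carries H6 and C1, the thiazole carbon between N5 and the ring sulfur, while C3 carries O7 and C4, and C4 bears a hydrogen, a tert-butyl group and a chlorophenyl group. Behind both geometries and energies stands OrbMol v2, a neural network potential.

The forecaster saw the drawing, the kind of step and a note on the starting form, and no number. It took the start for the usual secondary amide arrangement, with C1 beside O7, H6 opposite, the ring lying flat with the amide and its sulfur sitting near O7 in a favourable contact. It judged the end form costly, as H6 moved beside O7, that contact was lost and the ring was pushed towards crowded C4, although the ring could twist a little and turn its nitrogen or sulfur toward the hydrogen on C4 for some relief. For the barrier, it reasoned that the overlap of the lone pair on N6 with the carbonyl had to break. The electron-poor thiazole already competed for that lone pair and the bulky acyl group carried strain that twisting partly relieved, which it thought put the barrier below that of a simple alkyl amide, with the lost sulfur-oxygen contact pushing back a little. It also noted that the gas phase offered no polar stabilisation of the starting form. At the transition state, it pictured C3-N6 giving up its partial double-bond character and stretching toward a single bond as N6 pyramidalised.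

Now for what the calculation found. The zero is the starting minimum, with gas-phase electronic energy, except where stated. The path crosses a saddle point 18.2 kcal/mol above the start in electronic energy. The path was traced from one starting conformer. That same crossing carries a free energy barrier of 18.0 kcal/mol at 298 K and one atmosphere (low modes after Grimme). The forecast of 15.5 kcal/mol for the barrier in electronic energy ended up 2.7 kcal/mol too low. The path also has a return barrier of 12.6 kcal/mol in electronic energy. The end lies 5.6 kcal/mol above the start in electronic energy. In free energy at 298 K, end minus start is 5.8 kcal/mol. The guess for the end minus the start in electronic energy, 6.0 kcal/mol, came out 0.4 kcal/mol too high. OrbMol v2 stands in for ωB97M-V in def2-TZVPD.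

Now the geometry. C1 and H6 trade places: C1 is on the side of O7 at the outset, H6 at the finish. The torsion angle O7-C3-N6-H6 passes from about 180° at the outset to 61° at the top and to about 10° at the finish. The torsion angle O7-C3-N6-C1 is about 0° at the outset, -65° at the top and about -175° at the finish. At the top both groups on N6 lean toward O7, one on each face of the carbonyl plane. C3-N6 runs from 1.37 Å through 1.46 Å at the top to 1.38 Å. On the axis at the transition state the forecaster said 1.44 Å, which is 0.02 Å too short. C3-O7 moves from 1.22 Å at the outset to 1.20 Å at the top and to 1.21 Å at the finish. C3-C4 keeps the value 1.52 Å from start to end. A turn about C1-N6 comes with the motion. At the outset the tilt about C1-N6, counted from flat, is about 0°, at the top about 40°, at the finish about 30°. At the top the total of the bond angles around N6 comes to about 340°; it is 360° at the outset and 360° at the finish. Only one of the two ways over the top was calculated.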